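Student: How high is the barrier for this ring to lose carbon dioxide, and which number should I call the barrier?

Tutor: Start with what is drawn in `O=[C:3]1[O:2][CH2:8][CH:1]=[CH:9][C@@H:7]1c1ccncc1`. The six-membered ring holds an ester group, with the carbonyl carbon C3 bonded to the ring oxygen O2. O2 is also bonded to the methylene carbon C8. C8 is bonded to C1, and C1 has a double bond to C9. C9 is bonded to C7, which carries a pyridine ring. C7 is also bonded to C3, and that completes the ring.

The products are `O=[C:3]=[O:2]` and `[CH2:8]=[CH:1]/[CH:9]=[CH:7]/c1ccncc1`. To reach them, C7-C3 and C8-O2 break. O2-C3 rises to a double bond, C7-C9 rises to a double bond and C1-C8 rises to a double bond, while C9-C1 drops to a single bond.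

From the structures alone, the forecaster reasoned that two ring bonds breaking in one step should be costly. It expected the new double bonds to be only partly formed at the saddle point. It expected carbon dioxide to leave more easily than an alkene would, and it expected the pyridine ring on C7 to help further. For the whole step, the forecaster argued that two broken ring bonds would be set against one new carbon-oxygen double bond and one new carbon-carbon double bond. It expected the stability of carbon dioxide and the conjugation of the diene with the pyridine ring to leave the products below the reactant.

Now to your second question. One saddle point can be quoted as several barriers, all of them correct, and each needs its convention. Energies are given in electronic energy at ωB97M-V/def2-TZVP//B3LYP-D3(BJ)/def2-SVP in the gas phase, unless something else is named, and a barrier is counted from the reactant at its lowest located minimum. For this step the calculation arrives at a barrier in electronic energy above the reactant at its lowest located minimum at ωB97M-V/def2-TZVP//B3LYP-D3(BJ)/def2-SVP in the gas phase that comes to 43.4 kcal/mol. The blind forecast of 37.0 kcal/mol for the barrier in electronic energy above the reactant at its lowest located minimum at ωB97M-V/def2-TZVP//B3LYP-D3(BJ)/def2-SVP in the gas phase was 6.4 kcal/mol too low.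

Between the two sides of the step lies a reaction energy of -3.5 kcal/mol in electronic energy between the separate, relaxed molecules of the two sides at ωB97M-V/def2-TZVP//B3LYP-D3(BJ)/def2-SVP in the gas phase. The blind forecast of -7.0 kcal/mol for the reaction energy in electronic energy between the separate, relaxed molecules of the two sides at ωB97M-V/def2-TZVP//B3LYP-D3(BJ)/def2-SVP in the gas phase was 3.5 kcal/mol too low.

What happens to the barrier when other levels are applied to the same structures? With the saddle point and the minima on both sides kept as optimised at B3LYP-D3(BJ)/def2-SVP, the barrier in electronic energy above the reactant at its lowest located minimum in the gas phase comes to 37.8 kcal/mol at B3LYP-D3(BJ)/def2-SVP, 43.7 kcal/mol at M06-2X/6-311+G(d,p), 46.0 kcal/mol at M06-2X/6-31G(d), 44.3 kcal/mol at M06-2X/def2-TZVP and 43.4 kcal/mol at ωB97M-V/def2-TZVP. Each shift can also be read on its own. In electronic energy in the gas phase, the change from B3LYP-D3(BJ)/def2-SVP to M06-2X/6-31G(d)//B3LYP-D3(BJ)/def2-SVP raises the barrier, counted from the reactant at its lowest located minimum, by 8.2 kcal/mol. Next, in electronic energy in the gas phase, the change from B3LYP-D3(BJ)/def2-SVP to M06-2X/def2-TZVP//B3LYP-D3(BJ)/def2-SVP raises the barrier, counted from the reactant at its lowest located minimum, by 6.5 kcal/mol. Finally, in electronic energy in the gas phase, the change from B3LYP-D3(BJ)/def2-SVP to M06-2X/6-311+G(d,p)//B3LYP-D3(BJ)/def2-SVP raises the barrier, counted from the reactant at its lowest located minimum, by 5.9 kcal/mol.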